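`COC(=O)[CH:8]=[N+:6]=[N-:4].CC[C:9](C)=[S:2]`

Notes to self on what "the barrier" means for one saddle point. The ring to keep in view has five atoms: C8, N6, N4, C9 and S2. The step as drawn: `COC(=O)[CH:8]=[N+:6]=[N-:4].CC[C:9](C)=[S:2]>>CC[C@:9]1(C)[N:4]=[N:6][C@@H:8](C(=O)OC)[S:2]1`. The step drawn here, read from left to right, is a 1,3-dipolar cycloaddition of a diazo compound to a thiocarbonyl group. C8 carries the ester group and a hydrogen, and in the diazo compound it is joined to N6, with N6 formally positive and N4 formally negative. C9 carries a methyl and an ethyl group and is double-bonded to S2. Two bonds form, C8-S2 and N4-C9. C8-N6 drops to a single bond, and S2-C9 drops to a single bond. The drawn product is a ring of those same five atoms.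

What is open? How high is this step? Which number do I mean when I write down the barrier, given that one saddle point can be quoted in several kinds of energy and at several levels? How far apart do those numbers stand, and where does the step end?

First the baseline. Energies are given in electronic energy at ωB97M-V/def2-TZVP//B3LYP-D3(BJ)/def2-SVP in the gas phase, unless something else is named, and a barrier is counted from the separated molecules. For this saddle point the calculation gives a barrier of 10.0 kcal/mol in electronic energy above the separated molecules at ωB97M-V/def2-TZVP//B3LYP-D3(BJ)/def2-SVP in the gas phase.

Now the kinds of energy, one at a time, starting from that bare electronic number. Zero-point energy is the vibrational energy a molecule keeps even in its lowest vibrational state. Including it, the step has a barrier of 11.1 kcal/mol in electronic energy with zero-point energy above the separated molecules at ωB97M-V/def2-TZVP//B3LYP-D3(BJ)/def2-SVP in the gas phase. Enthalpy comes next, and here the step has a barrier of 10.6 kcal/mol in enthalpy above the separated molecules at ωB97M-V/def2-TZVP//B3LYP-D3(BJ)/def2-SVP in the gas phase. For the comparison at the geometry's own level, going from electronic energy to enthalpy at B3LYP-D3(BJ)/def2-SVP in the gas phase moves the barrier, counted from the separated molecules, by 0.6 kcal/mol, which counts as about the same. Then free energy, harmonic treatment first, where the computed value is a barrier of 24.4 kcal/mol in free energy (harmonic, 1 atm) above the separated molecules at ωB97M-V/def2-TZVP//B3LYP-D3(BJ)/def2-SVP in the gas phase. At the geometry's own level, going from electronic energy to free energy (harmonic, 1 atm) at B3LYP-D3(BJ)/def2-SVP in the gas phase raises the barrier, counted from the separated molecules, by 14.4 kcal/mol. Swapping the treatment of the low modes gives a barrier of 25.0 kcal/mol in free energy (low modes after Grimme, 1 atm) above the separated molecules at ωB97M-V/def2-TZVP//B3LYP-D3(BJ)/def2-SVP in the gas phase. The standard state is the final switch, and moving it gives a barrier of 22.5 kcal/mol in free energy (harmonic, 1 M) above the separated molecules at ωB97M-V/def2-TZVP//B3LYP-D3(BJ)/def2-SVP in the gas phase. The same switch with the low modes swapped gives a barrier of 23.1 kcal/mol in free energy (low modes after Grimme, 1 M) above the separated molecules at ωB97M-V/def2-TZVP//B3LYP-D3(BJ)/def2-SVP in the gas phase.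

Now keep the geometries and swap the level. On the geometries optimised at B3LYP-D3(BJ)/def2-SVP, the saddle point's and those of the minima on both sides, the barrier in electronic energy above the separated molecules in the gas phase comes to 5.3 kcal/mol at B3LYP-D3(BJ)/def2-SVP, 9.6 kcal/mol at ωB97X-D/def2-SVP, 13.4 kcal/mol at ωB97X-D/def2-TZVP and 10.0 kcal/mol at ωB97M-V/def2-TZVP. Measured against the geometry's own level, going from B3LYP-D3(BJ)/def2-SVP to ωB97X-D/def2-SVP//B3LYP-D3(BJ)/def2-SVP, in electronic energy in the gas phase, raises the barrier, counted from the separated molecules, by 4.3 kcal/mol. Repeating the comparison once more, going from B3LYP-D3(BJ)/def2-SVP to ωB97X-D/def2-TZVP//B3LYP-D3(BJ)/def2-SVP, in electronic energy in the gas phase, raises the barrier, counted from the separated molecules, by 8.1 kcal/mol.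

Where does the step lead? The path ends on a reaction energy in electronic energy between the minima at the two ends of the path at B3LYP-D3(BJ)/def2-SVP in the gas phase that comes to -14.5 kcal/mol. The step also shows a reaction energy in electronic energy between the minima at the two ends of the path at ωB97M-V/def2-TZVP//B3LYP-D3(BJ)/def2-SVP in the gas phase that comes to -21.8 kcal/mol.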